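We have two bonds to deal with in `Cc1ccc([C:7]2=[CH:5][CH:6]=[CH:1][C@@H:2]2[SiH3:9])cc1>>Cc1ccc([C:7]2=[CH:2][C@@H:1]([SiH3:9])[CH:6]=[CH:5]2)cc1`: Si9-C2 breaks and Si9-C1 forms. Let us read the drawing slowly. C1, C2, C5, C6 and C7 make up a five-membered ring, C7 carries the methyl-substituted aryl group, and the silyl group stands on C2 on the left and on C1 on the right. C1 and C2 are neighbours, so the silicon passes to the next ring atom. The double bonds have to shift as well: C2-C7 rises to a double bond and C6-C5 rises to a double bond, while C5-C7 drops to a single bond and C1-C6 drops to a single bond.

As drawn, from left to right, this step is a [1,5]-sigmatropic shift of a silyl group around a cyclopentadiene ring.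

We put two questions on the board. How high is the barrier to this shift, and how far does that number differ from one level to another? And what does the reaction energy come to at each level?

Our stationary points come from B3LYP-D3(BJ)/def2-SVP in gas phase: the saddle point and the minima on both sides are optimised there, and each other level is a single point on those geometries. Unless something else is named, an energy here is an electronic energy at B3LYP-D3(BJ)/def2-SVP in the gas phase, and a barrier is counted from the reactant at its lowest located minimum. Our reference for the rest of this discussion is a barrier in electronic energy above the reactant at its lowest located minimum at B3LYP-D3(BJ)/def2-SVP in the gas phase that comes to 14.9 kcal/mol. For the two sides of the step we note a reaction energy in electronic energy between the separate, relaxed molecules of the two sides at B3LYP-D3(BJ)/def2-SVP in the gas phase that comes to 1.8 kcal/mol.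

Now the other levels, one at a time. We begin with the level that keeps the basis set and leaves out the dispersion term. The board now carries a barrier in electronic energy above the reactant at its lowest located minimum at B3LYP/def2-SVP//B3LYP-D3(BJ)/def2-SVP in the gas phase that comes to 14.4 kcal/mol. Beside it goes a reaction energy in electronic energy between the separate, relaxed molecules of the two sides at B3LYP/def2-SVP//B3LYP-D3(BJ)/def2-SVP in the gas phase that comes to 0.3 kcal/mol. What does the dispersion term do to the barrier? At B3LYP-D3(BJ)/def2-SVP, in electronic energy, the D3(BJ) dispersion term moves the barrier, counted from the reactant at its lowest located minimum, by 0.4 kcal/mol, which counts as about the same.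

Next comes a change of basis set, with the functional left as it was. Its single point gives a barrier in electronic energy above the reactant at its lowest located minimum at B3LYP-D3(BJ)/def2-TZVP//B3LYP-D3(BJ)/def2-SVP in the gas phase that comes to 14.5 kcal/mol. For the two sides we write a reaction energy in electronic energy between the separate, relaxed molecules of the two sides at B3LYP-D3(BJ)/def2-TZVP//B3LYP-D3(BJ)/def2-SVP in the gas phase that comes to 1.4 kcal/mol. How large is the shift against our reference? Set against B3LYP-D3(BJ)/def2-SVP, B3LYP-D3(BJ)/def2-TZVP//B3LYP-D3(BJ)/def2-SVP moves the barrier, counted from the reactant at its lowest located minimum, by 0.4 kcal/mol, which counts as about the same, both in electronic energy in the gas phase.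

The final level differs in both functional and basis set. Here the calculation has a barrier in electronic energy above the reactant at its lowest located minimum at M06-2X/6-311+G(d,p)//B3LYP-D3(BJ)/def2-SVP in the gas phase that comes to 12.7 kcal/mol. Alongside it we record a reaction energy in electronic energy between the separate, relaxed molecules of the two sides at M06-2X/6-311+G(d,p)//B3LYP-D3(BJ)/def2-SVP in the gas phase that comes to 1.2 kcal/mol. And the shift against our reference? Set against B3LYP-D3(BJ)/def2-SVP, M06-2X/6-311+G(d,p)//B3LYP-D3(BJ)/def2-SVP lowers the barrier, counted from the reactant at its lowest located minimum, by 2.1 kcal/mol, both in electronic energy in the gas phase.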